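What can be read off the drawing before any number is asked for? The reactant `O=[C:4]1[C@@H]2C[C@@H]2[O:3][CH2:2]1` is a ketone in a five-membered ring that shares an edge with a cyclopropane. C4 is the carbonyl carbon; on one side it carries a cyclopropane carbon, on the other C2. C2 is a methylene carbon that bears H2 and sits between C4 and the ring oxygen O3, which in turn is bonded to the other cyclopropane carbon of the shared edge. In the product `O=[CH:4][C@@H]1C[C@@H]1[O+:3]=[CH-:2]` the five-membered ring is open. C4-C2 breaks, C2-H2 breaks and C4-H2 forms. What remains is an aldehyde group on the cyclopropane and, on the neighbouring ring carbon, O3 carrying a C2 that is drawn with a negative charge against a positive oxygen and a double bond between them.

What would someone expect who has only these drawings? The forecaster reasoned that the forward step creates a divalent carbon and should therefore cost a great deal of energy. It reasoned that the lone pair of O3 and the opening of the ring would not pay for the bonds that are given up. The reverse step was thought to be almost free, so the transition state should lie late. The forecaster pictured C4-C2 stretching with H2 still on C2, and it thought that the hydrogen would swing across only afterwards. Within that transfer it expected C2-H2 to lengthen before C4-H2 becomes short. The forecaster concluded that the path would run in two stages through one saddle point.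

To test any of this, conventions have to be fixed. For the energies, the level is B3LYP-D3(BJ)/def2-SVP in the gas phase and the energies are given in electronic energy, unless something else is named; a barrier is counted from the minimum at the reactant end of the path. For the bonds, bond orders are Wiberg bond orders in the IAO basis and charges are IAO charges.

Where do the three atoms stand at the start of the stretch? The hydrogen and the carbon-carbon bond are the things to look at: at 3% of the stretch of the path in which the bonds change the electronic energy at B3LYP-D3(BJ)/def2-SVP in the gas phase is 29.1 kcal/mol above the minimum at the reactant end of the path, with C4-H2 at 1.64 Å (bond order 0.10), C2-H2 at 1.19 Å (0.79), C4-C2 at 1.51 Å (0.98).

Which bond goes next, the one to hydrogen or the one between the carbons? In the calculation, along the path C2-H2 changes before C4-C2. The other bond to hydrogen has its own answer: along the path C4-H2 changes before C4-C2. The forecast that C4-C2 would stretch before the hydrogen moved therefore does not hold. Between the two bonds to H2: the blind forecast that C2-H2 would change before C4-H2 along the path stays open: the calculation does not settle it. On the number of stages, the forecast that the path would run in two stages does not hold: the path has a single stage.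

Where on this stretch is the top? The computed path says that the transition state comes at 64% of the stretch of the path in which the bonds change. The blind forecast that the transition state would be late holds: judged by how far the bond changes have come, the transition state is late.

How high is that top? The path's own level yields a barrier of 76.0 kcal/mol in electronic energy above the minimum at the reactant end of the path at B3LYP-D3(BJ)/def2-SVP in the gas phase. A single-point energy on the same geometries gives a barrier of 77.7 kcal/mol in electronic energy above the minimum at the reactant end of the path at ωB97M-V/def2-TZVP//B3LYP-D3(BJ)/def2-SVP in the gas phase. As to the height, the blind forecast of 68.0 kcal/mol for the barrier in electronic energy above the minimum at the reactant end of the path at B3LYP-D3(BJ)/def2-SVP in the gas phase came out 8.0 kcal/mol too low.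

What is left to look at beyond the top? The remaining question is how C4 and C2 stand to each other, and what the energy is, at the product end of the stretch: at 97% of the stretch of the path in which the bonds change the electronic energy at B3LYP-D3(BJ)/def2-SVP in the gas phase is 72.4 kcal/mol above the minimum at the reactant end of the path, with C4-H2 at 1.12 Å (bond order 0.88), C2-H2 at 2.38 Å (0.01), C4-C2 at 2.35 Å (0.20).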